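Put yourself in the forecaster's seat, with nothing but the drawn structures in front of you. The forecaster thought at once that this step would be costly. The reactant is `CC(C)CC(=O)C(N)O`, and with its labels it reads `C[CH:1](C)CC(=O)[CH:6]([OH:3])[NH2:8]`. The products are `CC(C)CC(=O)C=O` and `N`.

What has to change? You can read it off the drawing. O3-H3 breaks and C1-H3 forms. C1-H1 breaks and N8-H1 forms. C6-N8 breaks, and C6-O3 rises to a double bond. The reacting atoms C1, H1, N8, C6, O3 and H3 form a ring of six atoms at the transition state.

Now the forecaster's reasoning toward a barrier. The forecaster argued that a hydrogen would have to be taken from a saturated carbon and handed to nitrogen. It reasoned that the same carbon would have to accept a hydrogen from oxygen. In the forecaster's view no polarisation would help either transfer, since the forecaster pictured C1 as an ordinary alkyl carbon. The forecaster also thought that the alkyl end of the chain would have to be brought round to the carbon that bears nitrogen and oxygen. As help it expected only the new carbonyl group, the release of the small product and the tertiary character of C1. From all this the forecaster expected a very high barrier.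

And the geometry? The forecaster reasoned that H1 would be shared between carbon and nitrogen, so C1-H1 should be stretched at the saddle point. It reasoned that C6-N8 should be partly broken, since the carbonyl group would form as nitrogen departs. The forecaster assumed that bond breaking and bond making would be roughly balanced with a small net energy change, so the transition state should be central.

Now you turn to the calculation, and you look at the geometry of the saddle point. The calculation gives 1.67 Å for C1-H3 and 1.09 Å for N8-H1 and 1.10 Å for O3-H3 and 1.57 Å for C6-N8 and 1.96 Å for C1-H1 at the transition state.

How far has each bond changed there? A word on terms: by bond order is meant the Wiberg bond order in the IAO basis, by charge the IAO charge, at B3LYP-D3(BJ)/def2-SVP on the data set's geometries. For the hydrogen that ends on nitrogen, C1-H1 has made 84% of its change in bond order at the transition state, and N8-H1 has made 75% of its change in bond order. For the hydrogen that ends on carbon, O3-H3 has made 34% of its change in bond order, and C1-H3 has made 31% of its change in bond order. For the bond between carbon and nitrogen, C6-N8 has made 18% of its change in bond order. Setting that bond beside the one from C1 to its old hydrogen, the bond order of C6-N8 at the transition state, 0.83, is larger than that of C1-H1, 0.15. Over the whole ring, on average the several forming and breaking bonds stand at 48% of their change in bond order at the transition state.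

What do the charges look like at C1 and its two hydrogens? The calculation gives C1 with a charge of -0.32 e, H3 with a charge of 0.27 e and H1 with a charge of 0.28 e.

Next come the energies, and you need a convention for them: the level is B3LYP-D3/TZVP in the gas phase and the energies are given in electronic energy, unless something else is named; a barrier is counted from the reactant as the data set optimised it on its own. The RGD1 data set gives the energies, at B3LYP-D3/TZVP; ours, on the set's geometries, are the bond orders and charges, at B3LYP-D3(BJ)/def2-SVP; the set assigned the saddle point to this reaction with a trained classifier, and it reports no path followed from it at a DFT level. How high is the saddle point? The calculation gives a barrier in electronic energy at B3LYP-D3/TZVP in the gas phase (above the reactant as the data set optimised it on its own) that comes to 73.2 kcal/mol. For the two sides set against each other it gives a reaction energy in electronic energy at B3LYP-D3/TZVP in the gas phase (between the molecules of the two sides, each as the data set optimised it on its own) that comes to 14.1 kcal/mol. At this level the calculation puts the separate products further uphill than the forecast of a small net energy change suggested. For the way back it gives a reverse barrier in electronic energy at B3LYP-D3/TZVP in the gas phase (above the separate products, each as the data set optimised it on its own) that comes to 59.1 kcal/mol.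

Now go through the forecast item by item. On the barrier: the blind forecast of 70.0 kcal/mol for the barrier in electronic energy at B3LYP-D3/TZVP in the gas phase (above the reactant as the data set optimised it on its own) lies 3.2 kcal/mol under the calculated value. On the bond between carbon and nitrogen: the blind forecast of 1.90 Å for C6-N8 at the transition state is 0.33 Å longer than the calculated value. On the bond from C1 to the hydrogen that nitrogen receives: the forecast of 1.45 Å for C1-H1 is 0.51 Å shorter than the calculated value. On the position of the transition state: the blind forecast that the transition state would be central holds: this is a central transition state.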